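In `N#C[C:6]1=[C:8](c2ccco2)[C@H:1]2O[C@@H:4]1[CH:7]=[CH:2]2>>N#C[c:6]1[c:8](-c2ccco2)[cH:1]o[cH:4]1.[CH:2]#[CH:7]`, the bonds that have to break are C1-C2 and C4-C7, and no pair of atoms that stands apart in the reactant has to be joined. The reactant `N#C[C:6]1=[C:8](c2ccco2)[C@@H:1]2[CH:2]=[CH:7][C@H:4]1O2` is bicyclic: C1 and C4 are the bridgehead carbons, and three bridges join them, namely the oxygen atom, the C7-C2 unit and the C8-C6 unit. C6 carries the cyano group and C8 carries the furyl ring. The oxygen atom, C1, C8, C6 and C4 make up a five-membered ring, and this ring remains as the furan `N#C[c:6]1[cH:4]o[cH:1][c:8]1-c1ccco1`, while C2 and C7 leave as `[CH:2]#[CH:7]`. Inside the remaining ring, C1-C8 and C6-C4 rise to double bonds and C8-C6 drops to a single bond; C7-C2 rises to a triple bond. The step drawn here, read from left to right, is a retro-Diels-Alder loss of an alkyne from a 7-oxanorbornadiene to a furan.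

How high is the saddle point between these two ends? From which point is that height counted? What does the number become at other levels of theory, and in a continuum around the molecule? And how far apart in energy are the two ends of the path?

Energies are given in electronic energy at ωB97M-V/def2-TZVP//B3LYP-D3(BJ)/def2-SVP in the gas phase, unless something else is named, and a barrier is counted from the reactant at its lowest located minimum. For the saddle point of this step, the calculation gives a 43.7 kcal/mol barrier in electronic energy above the reactant at its lowest located minimum at ωB97M-V/def2-TZVP//B3LYP-D3(BJ)/def2-SVP in the gas phase. The reactant is one molecule, so no complex of two partners enters the count. The minimum at the reactant end of the path is a starting point of its own, and counted from it the step has a 43.7 kcal/mol barrier in electronic energy above the minimum at the reactant end of the path at ωB97M-V/def2-TZVP//B3LYP-D3(BJ)/def2-SVP in the gas phase.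

The next question is the level of theory. Keeping the structures of the saddle point and of the minima on both sides as B3LYP-D3(BJ)/def2-SVP gave them, the barrier in electronic energy above the reactant at its lowest located minimum in the gas phase is 40.2 kcal/mol at B3LYP-D3(BJ)/def2-SVP, 42.7 kcal/mol at B3LYP/6-31G(d), 45.9 kcal/mol at PBE0-D3(BJ)/def2-SVP, 46.3 kcal/mol at ωB97X-D/def2-SVP and 43.7 kcal/mol at ωB97M-V/def2-TZVP. Three of these levels can also be set against the level that supplied the geometries. First, set against B3LYP-D3(BJ)/def2-SVP, B3LYP/6-31G(d)//B3LYP-D3(BJ)/def2-SVP raises the barrier, counted from the reactant at its lowest located minimum, by 2.5 kcal/mol, both in electronic energy in the gas phase. Next, set against B3LYP-D3(BJ)/def2-SVP, PBE0-D3(BJ)/def2-SVP//B3LYP-D3(BJ)/def2-SVP raises the barrier, counted from the reactant at its lowest located minimum, by 5.7 kcal/mol, both in electronic energy in the gas phase. Finally, set against B3LYP-D3(BJ)/def2-SVP, ωB97X-D/def2-SVP//B3LYP-D3(BJ)/def2-SVP raises the barrier, counted from the reactant at its lowest located minimum, by 6.1 kcal/mol, both in electronic energy in the gas phase.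

The surrounding medium comes last, with four continuum descriptions. The two conductor-like models form the first pair. Going from the gas phase to a conductor-like polarizable continuum model of acetonitrile at B3LYP-D3(BJ)/def2-SVP, in electronic energy, moves the barrier, counted from the reactant at its lowest located minimum, by 0.4 kcal/mol, which counts as about the same. Going from the gas phase to a conductor-like polarizable continuum model of toluene at B3LYP-D3(BJ)/def2-SVP, in electronic energy, moves the barrier, counted from the reactant at its lowest located minimum, by 0.2 kcal/mol, which counts as about the same. The two density-based models form the second pair. Going from the gas phase to the SMD (solvation model based on density) continuum model of acetonitrile at B3LYP-D3(BJ)/def2-SVP, in electronic energy, raises the barrier, counted from the reactant at its lowest located minimum, by 1.6 kcal/mol. Going from the gas phase to the SMD (solvation model based on density) continuum model of toluene at B3LYP-D3(BJ)/def2-SVP, in electronic energy, raises the barrier, counted from the reactant at its lowest located minimum, by 1.8 kcal/mol.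

Where the path leads is the last question. The step has a 16.3 kcal/mol reaction energy in electronic energy between the minima at the two ends of the path at B3LYP-D3(BJ)/def2-SVP in the gas phase. It has a 17.7 kcal/mol reaction energy in electronic energy between the minima at the two ends of the path at ωB97M-V/def2-TZVP//B3LYP-D3(BJ)/def2-SVP in the gas phase.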